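`[CH:6]#[N+:2][CH2-:7].CCS[CH:3]=[CH2:4]`

Two new bonds have to be made in this step, C6-C3 and C7-C4, and as drawn no bond is broken outright. They join the two carbon ends of `[CH:6]#[N+:2][CH2-:7]`, which lie on either side of N2, to the two alkene carbons of `CCS[CH:3]=[CH2:4]`. C3 carries the ethylsulfanyl group and C4 is the unsubstituted methylene end. In the same step C3-C4 drops to a single bond. The result is `CCS[C@H:3]1[CH:6]=[N:2][CH2:7][CH2:4]1`, a five-membered ring in which C6 and N2 share a double bond and the sulfur substituent stands on the ring carbon next to C6.

The saddle point and the minima on both sides of it were optimised at B3LYP-D3(BJ)/def2-SVP in the gas phase; every other level discussed below is a single point on those structures. What is open, then, is a matter of numbers. How high is the barrier of this cycloaddition? How far does the number differ when these stationary points are evaluated at another level? What is the share of the dispersion term in it?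

A convention is needed before any energy is quoted: energies are given in electronic energy at B3LYP-D3(BJ)/def2-SVP in the gas phase, unless something else is named, and a barrier is counted from the separated molecules.

The dispersion term comes first among the shifts: at B3LYP-D3(BJ)/def2-SVP, in electronic energy, the D3(BJ) dispersion term lowers the barrier, counted from the separated molecules, by 6.3 kcal/mol. Keeping the basis set and the correction, going from B3LYP-D3(BJ)/def2-SVP to PBE0-D3(BJ)/def2-SVP//B3LYP-D3(BJ)/def2-SVP, in electronic energy in the gas phase, lowers the barrier, counted from the separated molecules, by 1.3 kcal/mol. Two single points belong to the next family of levels. For one of them, going from B3LYP-D3(BJ)/def2-SVP to M06-2X/6-311+G(d,p)//B3LYP-D3(BJ)/def2-SVP, in electronic energy in the gas phase, moves the barrier, counted from the separated molecules, by 0.9 kcal/mol, which counts as about the same. For the other, going from B3LYP-D3(BJ)/def2-SVP to M06-2X/def2-TZVP//B3LYP-D3(BJ)/def2-SVP, in electronic energy in the gas phase, raises the barrier, counted from the separated molecules, by 2.5 kcal/mol. Finally, going from B3LYP-D3(BJ)/def2-SVP to ωB97X-D/6-311+G(d,p)//B3LYP-D3(BJ)/def2-SVP, in electronic energy in the gas phase, raises the barrier, counted from the separated molecules, by 2.5 kcal/mol.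

With the shifts stated, the barriers themselves can be set side by side; what is shown concerns these levels and this one saddle point. In the calculation, the barrier in electronic energy above the separated molecules in the gas phase, always with the saddle point and the minima on both sides as optimised at B3LYP-D3(BJ)/def2-SVP, comes to 4.4 kcal/mol at B3LYP-D3(BJ)/def2-SVP, 10.7 kcal/mol at B3LYP/def2-SVP, 5.3 kcal/mol at M06-2X/6-311+G(d,p), 6.9 kcal/mol at M06-2X/def2-TZVP, 3.1 kcal/mol at PBE0-D3(BJ)/def2-SVP and 6.9 kcal/mol at ωB97X-D/6-311+G(d,p).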